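Look with me at the groups around the reacting atoms in this step: `C/[N:6]=[CH:4]/C.[OH:2][CH2:9][CH3:5]>>[O:2]=[CH2:9].C[NH:6][CH:4](C)[CH3:5]`. Steps of two public data sets, computed anew, with the same pattern of forming, breaking and order-changing bonds between the same elements make up its class.

Which molecules do you have on the left? One is an imine, and every species in the step is drawn neutral. The double bond of the imine joins C4 to N6. N6 carries a methyl group, and C4 carries a methyl group and one hydrogen. The other molecule is ethanol. Its hydroxyl group has H2 on O2, O2 sits on the methylene carbon C9, and C9 carries two hydrogens and the methyl carbon C5. C5 in turn carries three hydrogens.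

What must change to get from the left side to the right? Two bonds of ethanol break, and two bonds form between the partners. C9-C5 breaks and C5-C4 forms, so the methyl group of ethanol ends up on C4. O2-H2 breaks and H2-N6 forms, so H2 ends up on N6. Two further bonds change their order: C9-O2 rises to a double bond, and C4-N6 drops to a single bond.

How do these atoms connect at the saddle point? C4, N6, H2, O2, C9 and C5 form a ring of six atoms there, in that sequence.

And what stands on the right? Formaldehyde has a new double bond between C9 and O2, and C9 bears its two original hydrogens. The other product is a secondary amine: N6 now bears the former H2, and C4 bears two methyl groups, one of them new.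

Gas phase, electronic energies, barriers from the separated molecules; the geometries come from B3LYP-D3(BJ)/def2-SVP. This step's barrier is 63.7 kcal/mol at M06-2X/def2-TZVP and 63.9 kcal/mol at ωB97M-V/def2-TZVP: it moves by +0.2 kcal/mol. Over 130 steps of the class, computed alike, that change has a median of +0.6 kcal/mol; its middle eight tenths run from -0.6 kcal/mol to +1.4 kcal/mol: this step lies inside that span. The barrier at M06-2X/def2-TZVP with the class's median added came within 1.2 kcal/mol of the barrier at ωB97M-V/def2-TZVP in eight of ten or more of these steps: allow for as much on a next step of the class. On this step itself 63.7 kcal/mol with the median added gives 64.3 kcal/mol, 0.4 kcal/mol from the 63.9 kcal/mol at ωB97M-V/def2-TZVP: within that allowance; taken as it is, the barrier at M06-2X/def2-TZVP misses that at ωB97M-V/def2-TZVP by 0.2 kcal/mol; this step is itself among the 130 steps counted.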